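In `COC(=O)Oc1cccc([C:1]#[N+:7][S-:8])c1.Br[C:5]#[CH:2]>>COC(=O)Oc1cccc(-[c:1]2[n:7][s:8][cH:2][c:5]2Br)c1`, the reacting carbon C1 of the aryl molecule carries a benzene ring, and that ring bears a methyl carbonate group at the position meta to C1. C1 is joined by a triple bond to N7, which holds a formal positive charge, and N7 is bonded in turn to S8, a terminal sulfur with a formal negative charge. C1, N7 and S8 make up an open chain, and its two ends, C1 and S8, are the atoms that react. The second molecule is bromoacetylene, with a triple bond between C5 and C2: C5 carries the bromine atom and C2 carries the hydrogen atom. The two molecules join end to end. C1-C5 forms between the carbon end of the chain and the brominated carbon, and S8-C2 forms between the sulfur end and the carbon with the hydrogen; no bond breaks. The two new bonds close a ring that takes in C1, N7, S8, C2 and C5. The new ring of the product has five atoms. The formal charges are gone from the drawing, C1-N7 and C5-C2 are now bonds of the ring, C1 bears the benzene ring, and C5 and C2 keep the bromine and the hydrogen as ring substituents.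

We have computed 37 reactions of this reaction's class ourselves and counted them into a card (a summary in numbers, counted over reactions of one class); as drawn, each of them is a 1,3-dipolar cycloaddition of a nitrile sulfide to an alkyne; all of them pair a nitrile sulfide with a terminal alkyne; the card takes, of each reaction, the path that bonds the substituted carbon of the alkyne to the carbon end of the dipole. All energies here are electronic, at ωB97M-V/def2-TZVP//B3LYP-D3(BJ)/def2-SVP in the gas phase, and a barrier is measured from the separated molecules. With 11.8 kcal/mol as their median, eight of ten of the card's barriers fall between 10.7 kcal/mol and 12.5 kcal/mol. For a member left out, the estimate by the others' median lies 0.6 kcal/mol from its calculated barrier on the mean; it comes within two kcal/mol for 100% of the members. Made without this reaction, the estimate is 11.8 kcal/mol. Computed, this reaction's barrier comes to 10.8 kcal/mol. Among the card's barriers this one lies at the lower edge of the span that holds eight of ten, within 0.1 kcal/mol of that end. The estimate stands 1.0 kcal/mol too high, which is larger than the 0.6 kcal/mol that the card errs by on the mean. At the saddle point, eight of ten of the card's reactions show C1-C5 at 2.38 Å to 2.40 Å; estimate 2.38 Å, calculation 2.40 Å; eight of ten of the card's reactions show S8-C2 at 2.66 Å to 2.68 Å; estimate 2.67 Å, calculation 2.67 Å.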